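Next to the reacting atoms of `Clc1ccc([C:5]#[N+:1][S-:9])cc1.C[C:4]#[C:6]Br>>C[c:4]1[c:5](-c2ccc(Cl)cc2)[n:1][s:9][c:6]1Br` stand a chlorophenyl ring, a methyl group and a bromine atom.

The step drawn here, read from left to right, is a 1,3-dipolar cycloaddition of a nitrile sulfide to an alkyne.

What does each reactant bring? The nitrile sulfide `[S-:9][N+:1]#[C:5]c1ccc(Cl)cc1` has C5 triply bonded to N1, and N1 bonded to the terminal sulfur S9. N1 carries a formal positive charge and S9 a formal negative one. The chlorophenyl ring sits on C5, with its chlorine para to that carbon. The alkyne `C[C:4]#[C:6]Br` has the triple bond C4-C6, with the methyl group on C4 and the bromine on C6.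

What stands on the product side? The single molecule `C[c:4]1[c:5](-c2ccc(Cl)cc2)[n:1][s:9][c:6]1Br` holds a five-membered ring, running C4, C5, N1, S9, C6 and back to C4. It carries no formal charge.

Which bonds are new? C5-C4 forms between the nitrile carbon and the methyl-bearing alkyne carbon. S9-C6 forms between the sulfur and the bromine-bearing alkyne carbon.

Which bonds are gone? No link between two atoms is lost, but the two triple bonds are gone as triple bonds: C5-N1 and C4-C6 stand as ring bonds on the product side.

Which groups are neighbours in the ring? The chlorophenyl ring on C5 stands beside the methyl group on C4, and the bromine on C6 stands next to S9.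

Each reaction energy is taken between the separate, relaxed molecules of the two sides; only the level of the energy changes: the geometries are those of B3LYP-D3(BJ)/def2-SVP; the comparison is of electronic energies in the gas phase.

At M06-2X/def2-TZVP this step's reaction energy is -80.1 kcal/mol; at ωB97M-V/def2-TZVP it is -87.8 kcal/mol; the shift is -7.7 kcal/mol.

Over 396 counted steps of this class, shifts run from -7.8 kcal/mol to -5.9 kcal/mol in eight cases of ten, with a median of -6.8 kcal/mol; this step, one of those counted, lies inside that span.

For a further step in this class, the class's rule gives its reaction energy at ωB97M-V/def2-TZVP as the one at M06-2X/def2-TZVP less 6.8 kcal/mol; the margin is 1.0 kcal/mol (how far the span above reaches from its median); what the margin covers is the shift's spread among the counted steps, not the error of either level.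

On this step: -80.1 kcal/mol less 6.8 kcal/mol gives -86.9 kcal/mol; the value computed at ωB97M-V/def2-TZVP is -87.8 kcal/mol; the difference, 0.9 kcal/mol, is inside the margin.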